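As drawn in `CC(=O)O[C:7]1=[CH:1][CH:9]=[CH:2][C:4](C)(C)[S:6]1>>CC(=O)O[C:7](/[CH:1]=[CH:9]\[CH:2]=[C:4](C)C)=[S:6]`, two methyl groups sit on C4, the saturated ring carbon, and an acetoxy group sits on C7, joined to it through its single-bonded oxygen. Sulfur, S6, lies between these two substituted carbons in the ring. C1, C9 and C2 complete the ring, each carrying one hydrogen. The reactant is a six-membered ring of five carbon atoms and one sulfur atom, and it holds two carbon-carbon double bonds separated by one carbon-carbon single bond. In the reaction, S6-C4 breaks and the ring opens into a chain. S6-C7 rises to a double bond, and C7 is now a thiocarbonyl carbon. C1-C7 drops to a single bond, and C9-C1 rises to a double bond, which is cis in the middle of the open chain. C2-C9 drops to a single bond, and C4-C2 rises to a double bond at the end of the chain. A card (the numbers of one class's reactions, counted together) of this reaction's class rests on 37 reactions that we have computed ourselves; each is, as drawn, a six-electron ring opening of a 2H-thiopyran, in which the bond from sulfur to the saturated ring carbon breaks, to an open-chain thiocarbonyl compound with a cis middle double bond; they all start from 2,2-dimethyl-2H-thiopyran, a 2,2-dimethyl-2H-thiopyran with one further group at position 3, 4, 5 or 6, or a 2H-thiopyran whose only group stands at position 6. The level is ωB97M-V/def2-TZVP//B3LYP-D3(BJ)/def2-SVP in the gas phase, the energies are electronic, and a barrier counts from the minimum at the reactant end of the path. On the card the middle eight tenths of the barriers run from 30.2 kcal/mol to 32.4 kcal/mol, around a median of 31.6 kcal/mol. On its own members, one left out at a time, the card's estimate errs by 1.2 kcal/mol on the mean and stays within two kcal/mol for 89% of them. Without this reaction in the count the card's median, its estimate, is 31.6 kcal/mol. Calculated, this reaction's barrier is 27.8 kcal/mol. Held against the range that eight in ten of the card's barriers fill, this barrier lies under its lower end. The estimate missed by 3.8 kcal/mol, too high; that is larger than the card's mean error of 1.2 kcal/mol. At the saddle point, S6-C4 spans 2.61 Å to 2.70 Å over the card's middle eight tenths, is estimated at 2.65 Å and calculated at 2.57 Å.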